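Here is the molecule: `Cc1nc(-c2ccc(Cl)cc2)sc1C[NH:7][C@@H:5]1[CH2:1][CH2:6][CH2:4][N:9]([c:2]2cc(C(=O)O)cc[cH:3]2)[CH2:8]1`. Start at the chlorophenyl end of the drawing. That ring sits on a thiazole, which also carries a methyl group and a methylene arm. The arm leads to the secondary amine N7, and N7 sits on C5 of the saturated ring C5-C8-N9-C4-C6-C1, your moving part. At the far end, N9 holds a benzene ring through C2, and that ring bears a carboxylic acid. The motion is a piperidine ring leaving its chair. Where does N7 point at the start? In the chair, N7 on C5 is equatorial. Behind the geometries and energies stands OrbMol v2, a neural network potential.

The forecaster saw this substituent on C5 and reasoned that the starting chair held almost no axial crowding, leaving the ring itself to pay the cost. Eclipsing along the carbon-carbon bonds, as the chair flattened through a half-chair-like region, was taken as the main charge, with partial relief in the twist-boat. Plain cyclohexane served as the yardstick, and N9, flattened by its aryl partner and lacking an axial hydrogen, seemed likely to soften the torsions and trim the cost a little. Part of that saving was then given back, as the aryl group wanted to stay conjugated with the nitrogen and the hydrogen on C3 pressed against those on C8 and C4 during the distortion. The side chain on N7 was judged free to rotate away, adding little. In the twist-boat, the forecaster pictured mild crowding around C5, offset slightly by a weak contact from the hydrogen on N7 to N9 or the aryl face. The forecaster therefore committed to a barrier about that of cyclohexane and an endpoint a little beneath it.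

Now turn to the calculation. The potential aims to copy ωB97M-V with def2-TZVPD. What happens to the ring? A chair lies at the start and a twist-boat at the end. The total pucker of the ring goes from 0.57 Å in the chair to 0.58 Å at the saddle and to 0.78 Å in the twist-boat. The departure from flat about N9-C2 measures about 5° at the transition state. Gas-phase electronic energy is meant, counted from the starting form. What does the climb cost? The path carries a 10.4 kcal/mol barrier. The path was traced from one starting conformer. For the barrier the forecast came to 10.5 kcal/mol, 0.1 kcal/mol too high. And where does the path end? The end lies 4.3 kcal/mol above the start. The forecast of 5.0 kcal/mol for the end minus the start lay 0.7 kcal/mol too high. From the twist-boat, you pay 6.1 kcal/mol for the reverse step. Other ways out of this chair, and the other chair, were not computed.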